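`c1nc[c:1](cc1)[NH:5][C:7]([c:4]1[cH:2]cc([o:8]1)Cn1c(cc(C)n1)C)=[O:6]`

The rings form a chain: a pyrazole bearing methyl groups, a furan and a pyridine. A ring nitrogen of the pyrazole holds a methylene bridge to the furan. The furan carbon C4, bonded to ring oxygen O8, holds the carbonyl carbon C7, which carries O6 and the amide nitrogen N5, and N5 holds H5 and the pyridine carbon C1.

`c1nc[c:1](cc1)[NH:5][C:7]([c:4]1[cH:2]cc([o:8]1)Cn1c(cc(C)n1)C)=[O:6]`

The moving part is C7-N5. The motion is a turn around the bond from carbon to nitrogen of an N-aryl amide. H5 and C1 trade places: H5 is on the side of O6 before the turn, C1 after the turn. Behind both geometries and energies stands OrbMol v2 (a neural network potential).

The forecaster, with only the drawing and the motion, read the start as the less favoured cis-type amide, with the pyridine ring opposite the carbonyl oxygen and next to the furan, and the end as the usual trans-type form, so it called the step downhill. It reasoned that the ring had to twist out of the amide plane at the start, losing conjugation and keeping some strain, while at the end it could lie almost flat. It also allowed that H5 could then sit by O8 for a weak stabilising contact. For the barrier, it pictured the nitrogen lone pair giving up its donation into the carbonyl, a donation already weakened by the electron-poor pyridine competing for that pair and by the electron-rich furan feeding the carbonyl. It estimated the barrier from the stable form first and then took off the downhill energy, since the start sat above that form. At the transition state it put the lone pair at right angles to the carbonyl system, leaving C7-N5 much longer and almost a single bond.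

The potential approximates ωB97M-V with def2-TZVPD. C7-N5 is 1.37 Å before the turn, 1.44 Å in the transition state and 1.37 Å after the turn; for the axis at the transition state the guess, 1.44 Å, equals what was computed. Now the rest of the motion. The torsion angle O6-C7-N5-H5 reads 74° at the transition state, against about 5° before the turn and about 180° after the turn. Before the turn the torsion O6-C7-N5-C1 is about -155°, at the saddle point -59°, after the turn about 0°. At the saddle point H5 and C1 straddle the carbonyl plane and lean toward O6. Before the turn the total of the bond angles around N5 is 358°, at the transition state about 340°, after the turn 360°. C7-O6 moves from 1.22 Å before the turn to 1.20 Å at the saddle point and to 1.22 Å after the turn. The contact H5···O8 moves from 3.8 Å before the turn to 3.3 Å in the transition structure and to 2.2 Å after the turn. The group joined through N5-C1 turns as well. The tilt about C4-C7, counted from flat, moves from about 25° through about 5° in the transition structure to about 0°.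

The zero is the starting form, with gas-phase electronic energy. The turn costs a 14.3 kcal/mol barrier. A single starting conformer lies behind the barrier. For the barrier the guess was 12.5 kcal/mol, 1.8 kcal/mol too low. The step ends 1.7 kcal/mol below its start, leaving a barrier of 16.0 kcal/mol for the way back. For end minus start the forecast stood at -4.0 kcal/mol, 2.3 kcal/mol too low. Just one of the two paths over the top was computed.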